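The forecaster pictured a ring and a triple bond about to meet in `COC(=O)[c:6]1[n:4][n:1][cH:10][n:11][n:3]1.CCO[C:7]#[CH:8]>>CCO[C:7]1=[CH:8][C@:6]2(C(=O)OC)[N:4]=[N:1][C@H:10]1[N:11]=[N:3]2`. The ring has six atoms, four of them nitrogen, in the sequence C6, N4, N1, C10, N11, N3. C6 carries the ester group and C10 carries a hydrogen. The triple bond joins C7, which bears the ethoxy group, to the terminal carbon C8, which bears a hydrogen. As drawn, from left to right, this step is a Diels-Alder reaction of an azine with an alkyne. Partner A is `COC(=O)[c:6]1[n:4][n:1][cH:10][n:11][n:3]1`, which bears N1, N3, N4, C6, C10 and N11, and partner B is `[CH:8]#[C:7]OCC`, which bears C7 and C8. As drawn, two bonds form, C6-C8 and C10-C7, and the ring carbons C6 and C10 become the bridgeheads of a bicyclic product. In that product N3-N11 and N4-N1 rise to double bonds, and C8-C7 drops to a double bond. The four ring bonds C6-N3, C6-N4, N11-C10 and N1-C10 drop to single bonds.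

The forecaster reasoned that the four nitrogens and the ester group would strongly lower the acceptor orbital of partner A. It reasoned that the ethoxy group on C7 would make partner B a good donor, with its highest occupied orbital concentrated on C8. The forecaster inferred an inverted electron demand from these two effects, and it concluded that the transfer of charge should be strong. The forecaster expected a markedly asynchronous transition state, with C6-C8 running ahead and C10-C7 still long. The forecaster judged that this match of donor and acceptor should keep the barrier low. The forecaster reasoned that a low barrier and little distortion of either partner would place the transition state early along the path. A length for each forming bond should then follow from this picture, with C6-C8 the shorter one.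

The energies come first, and their terms need stating: the level is ωB97M-V/def2-TZVP//B3LYP-D3(BJ)/def2-SVP in the gas phase, the energies are given in free energy (harmonic, 1 atm) and a barrier is counted from the complex of the two partners, unless something else is named. For the passage over the saddle point the calculation gives a 24.5 kcal/mol barrier in free energy (harmonic, 1 atm) above the complex of the two partners at ωB97M-V/def2-TZVP//B3LYP-D3(BJ)/def2-SVP in the gas phase. The blind forecast of 17.0 kcal/mol for the barrier in free energy (harmonic, 1 atm) above the complex of the two partners at ωB97M-V/def2-TZVP//B3LYP-D3(BJ)/def2-SVP in the gas phase was 7.5 kcal/mol too low. Past the saddle point the path ends at the bicyclic product, with a reaction energy of -39.0 kcal/mol in free energy (harmonic, 1 atm) between the minima at the two ends of the path at ωB97M-V/def2-TZVP//B3LYP-D3(BJ)/def2-SVP in the gas phase. The path runs in one stage.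

Among the frontier orbitals, the calculation places the LUMO of partner A at -3.3 eV at B3LYP-D3(BJ)/def2-SVP and the HOMO of partner B at -6.5 eV at B3LYP-D3(BJ)/def2-SVP. On the other pairing it has the HOMO of partner A at -6.8 eV at B3LYP-D3(BJ)/def2-SVP and the LUMO of partner B at 1.3 eV at B3LYP-D3(BJ)/def2-SVP. The gap from the HOMO of partner A to the LUMO of partner B at B3LYP-D3(BJ)/def2-SVP, 8.1 eV, is larger than the gap from the HOMO of partner B to the LUMO of partner A at B3LYP-D3(BJ)/def2-SVP, 3.2 eV.

Next comes the geometry at the saddle point, beginning with the bond between the ester-bearing ring carbon and the terminal alkyne carbon. The optimised structure has C6-C8 measuring 2.02 Å at the transition state, and the path ends with C6-C8 measuring 1.49 Å at the product end of the path. The blind forecast of 2.15 Å for C6-C8 at the transition state was 0.13 Å too long, which counts as a hit. The second new bond joins the hydrogen-bearing ring carbon to the ethoxy-bearing carbon. Here the saddle point shows C10-C7 measuring 2.47 Å, against C10-C7 measuring 1.49 Å at the product end of the path. The blind forecast of 2.55 Å for C10-C7 at the transition state was 0.08 Å too long, which counts as a hit.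

How far each bond has travelled is a separate question, and its terms need stating too: the bond orders are of Wiberg's kind, in the IAO basis and the charges are IAO charges, at B3LYP-D3(BJ)/def2-SVP. The new contacts stand with a C6-C8 bond order of 0.41 at the transition state and a C10-C7 bond order of 0.17. C6-C8 has covered 39% of the way to its product bond order, while C10-C7 has covered 17% of the way to its product bond order. Of the two, at the transition state, C6-C8 is further along than C10-C7. Along the path C6-C8 changes before C10-C7. Around C6 the ring has a C6-N3 bond order of 1.20 at the transition state and a C6-N4 bond order of 1.21. Around C10 it has an N11-C10 bond order of 1.32 and an N1-C10 bond order of 1.31. The nitrogen links stand at an N3-N11 bond order of 1.57 and an N4-N1 bond order of 1.56, and the former triple bond at a C8-C7 bond order of 2.35. Charge moves as well: partner A has taken up 0.20 e of charge at the transition state, and partner B has given up 0.20 e of charge at the transition state. C8 starts with a charge of -0.35 e on C8 at the reactant end of the path and stands with a charge of -0.28 e on C8 at the transition state. C7 starts with a charge of 0.15 e on C7 at the reactant end of the path and stands with a charge of 0.21 e on C7 at the transition state. On average the two forming bonds stand at 28% of their change in bond order. The blind forecast that the transition state would be early holds: the saddle point is early.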